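We have two bonds to deal with in `CC(=O)c1ccc([C:6]#[N+:4][N-:7]/[CH:3]=[C:1](/C)[CH3:10])cc1>>CC(=O)c1ccc(/[CH:6]=[N:4]/[N:7]=[CH:3]\[C:1](C)=[CH2:10])cc1`: H10-C6 forms and H10-C10 breaks. H10 starts on C10, a methyl carbon, and ends on C6, the carbon that carries the ring with the acetyl group. The chain between them has to answer for that move. C10-C1 rises to a double bond, C1-C3 drops to a single bond, and C3-N7 rises to a double bond. N4-C6 is drawn triple on the left and double on the right.

The step drawn here, read from left to right, is a [1,6] shift of hydrogen from a methyl group, cis to the dipole on the far carbon of the vinyl group, to the nitrile carbon of an N-vinyl nitrile imine, giving an azine. This shift is one of two rival steps of this nitrile imine, and this calculation does not show it to beat the other, ring closure to a 4H-pyrazole.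

Let us put our questions on the board. How high is the barrier of this step? What do we mean by that word, when one saddle point can be quoted in several kinds of energy and from more than one starting point? Which way does each change of kind move the number?

The setting, unless another is named: electronic energy, ωB97M-V/def2-TZVP//B3LYP-D3(BJ)/def2-SVP, the gas phase, with a barrier measured from the reactant at its lowest located minimum.

We start with the bare electronic energy, where the calculation gives a 26.0 kcal/mol barrier in electronic energy above the reactant at its lowest located minimum at ωB97M-V/def2-TZVP//B3LYP-D3(BJ)/def2-SVP in the gas phase. Now we walk along the kinds of energy, one at a time. The zero-point correction comes next, and with it the step shows a 23.5 kcal/mol barrier in electronic energy with zero-point energy above the reactant at its lowest located minimum at ωB97M-V/def2-TZVP//B3LYP-D3(BJ)/def2-SVP in the gas phase. As a shift, going from electronic energy to electronic energy with zero-point energy at B3LYP-D3(BJ)/def2-SVP in the gas phase lowers the barrier, counted from the reactant at its lowest located minimum, by 2.5 kcal/mol.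

We turn to enthalpy, where the saddle point stands at a 22.6 kcal/mol barrier in enthalpy above the reactant at its lowest located minimum at ωB97M-V/def2-TZVP//B3LYP-D3(BJ)/def2-SVP in the gas phase. Put as a change, going from electronic energy to enthalpy at B3LYP-D3(BJ)/def2-SVP in the gas phase lowers the barrier, counted from the reactant at its lowest located minimum, by 3.4 kcal/mol.

Free energy is our next stop, with a 25.4 kcal/mol barrier in free energy (harmonic, 1 atm) above the reactant at its lowest located minimum at ωB97M-V/def2-TZVP//B3LYP-D3(BJ)/def2-SVP in the gas phase. Written as a shift, going from electronic energy to free energy (harmonic, 1 atm) at B3LYP-D3(BJ)/def2-SVP in the gas phase moves the barrier, counted from the reactant at its lowest located minimum, by 0.6 kcal/mol: the two values count as about the same.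

The low modes are the next choice on the board, and their treatment gives a 24.8 kcal/mol barrier in free energy (low modes after Grimme, 1 atm) above the reactant at its lowest located minimum at ωB97M-V/def2-TZVP//B3LYP-D3(BJ)/def2-SVP in the gas phase. For this choice, going from electronic energy to free energy (low modes after Grimme, 1 atm) at B3LYP-D3(BJ)/def2-SVP in the gas phase lowers the barrier, counted from the reactant at its lowest located minimum, by 1.2 kcal/mol.

The standard state of a free energy names the concentration at which each species is taken, a fixed pressure for a gas or a fixed molarity for a dissolved species. On the molar scale, the harmonic treatment gives a 25.4 kcal/mol barrier in free energy (harmonic, 1 M) above the reactant at its lowest located minimum at ωB97M-V/def2-TZVP//B3LYP-D3(BJ)/def2-SVP in the gas phase. The Grimme treatment on that scale gives a 24.8 kcal/mol barrier in free energy (low modes after Grimme, 1 M) above the reactant at its lowest located minimum at ωB97M-V/def2-TZVP//B3LYP-D3(BJ)/def2-SVP in the gas phase.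

From where do we count? Every barrier so far uses the zero we named at the outset. The path itself begins at a minimum of its own, and that minimum is a second starting point: from it, the step has a 22.4 kcal/mol barrier in electronic energy above the minimum at the reactant end of the path at ωB97M-V/def2-TZVP//B3LYP-D3(BJ)/def2-SVP in the gas phase.

Where does the step lead? We arrive at a reaction energy that comes to -30.0 kcal/mol in electronic energy between the minima at the two ends of the path at ωB97M-V/def2-TZVP//B3LYP-D3(BJ)/def2-SVP in the gas phase. The geometry method gives a reaction energy that comes to -23.0 kcal/mol in electronic energy between the minima at the two ends of the path at B3LYP-D3(BJ)/def2-SVP in the gas phase.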